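The bonds at stake in `c1cc[c:9]([O:7][C:8](C2OCCO2)=[S:1])cc1>>c1cc[c:9]([S:1][C:8](C2OCCO2)=[O:7])cc1` are two: C9-S1 forms and C9-O7 breaks. C9 is the ring carbon of the phenyl group, and it starts on oxygen and ends on sulfur. The drawing also shows O7-C8 rising to a double bond and C8-S1 dropping to a single bond, so the double bond at C8 passes from sulfur to oxygen. C8 also carries a ring holding two oxygen atoms, and no bond of that ring changes as drawn. The step drawn here, read from left to right, is a 1,3 shift of an aryl group from oxygen to sulfur in O-aryl thiono compounds.

The saddle point and the minima on both sides were optimised at B3LYP-D3(BJ)/def2-SVP; each other level in this discussion is a single point on those geometries. That leaves three questions open. How high is the barrier at the level of the geometry? What does B3LYP-D3(BJ)/6-31G(d) give for the same saddle point, and what does M06-2X/def2-TZVP give? How far does each single point stand from the value at the level of the geometry?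

Throughout, unless the sentence names something else, read every energy as electronic energy at B3LYP-D3(BJ)/def2-SVP in the gas phase and every barrier as measured from the reactant at its lowest located minimum. The reference for this discussion is a barrier that comes to 42.9 kcal/mol above the reactant at its lowest located minimum, in electronic energy at B3LYP-D3(BJ)/def2-SVP in the gas phase. The first single point gives a barrier that comes to 42.1 kcal/mol above the reactant at its lowest located minimum, in electronic energy at B3LYP-D3(BJ)/6-31G(d)//B3LYP-D3(BJ)/def2-SVP in the gas phase. The second gives a barrier that comes to 47.9 kcal/mol above the reactant at its lowest located minimum, in electronic energy at M06-2X/def2-TZVP//B3LYP-D3(BJ)/def2-SVP in the gas phase.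

The two ends of the step can be treated in the same order. The optimised minima have a reaction energy of -10.9 kcal/mol between the reactant and the product, each at its lowest located minimum, in electronic energy at B3LYP-D3(BJ)/def2-SVP in the gas phase. The first single point on these minima gives a reaction energy of -10.8 kcal/mol between the reactant and the product, each at its lowest located minimum, in electronic energy at B3LYP-D3(BJ)/6-31G(d)//B3LYP-D3(BJ)/def2-SVP in the gas phase. The second gives a reaction energy of -10.4 kcal/mol between the reactant and the product, each at its lowest located minimum, in electronic energy at M06-2X/def2-TZVP//B3LYP-D3(BJ)/def2-SVP in the gas phase.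

That leaves the barrier at each single point, set against the level of the geometry. Going from B3LYP-D3(BJ)/def2-SVP to B3LYP-D3(BJ)/6-31G(d)//B3LYP-D3(BJ)/def2-SVP, in electronic energy in the gas phase, moves the barrier, counted from the reactant at its lowest located minimum, by 0.8 kcal/mol: the two values count as about the same. For the remaining level, going from B3LYP-D3(BJ)/def2-SVP to M06-2X/def2-TZVP//B3LYP-D3(BJ)/def2-SVP, in electronic energy in the gas phase, raises the barrier, counted from the reactant at its lowest located minimum, by 5.0 kcal/mol.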